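Which bonds change in the ring of four reacting atoms at the saddle point of the step `C[NH:8][C:2](=O)N[N:3]=[CH2:1]>>C[NH:8][CH2:1][N:3]1N[C:2]1=O`? The steps classed with this one are steps that start from one molecule, taken from a public data set and computed anew; they share one pattern of bonds with it: two carbon-nitrogen bonds form, a carbon-nitrogen bond breaks and a carbon-nitrogen double bond becomes a single bond. Membership goes by the changing bonds and by which of them share an atom, not by what else the molecule bears; the largest member has 10 non-hydrogen atoms.

The four members of that ring are N8, C2, N3 and C1. The reactant `[CH2:1]=[N:3]N[C:2](=O)[NH:8]C` is an open chain. At one end stands C1, a methylene carbon with two hydrogens, double-bonded to N3. N3 bears no hydrogen and is joined to a second, unlabelled nitrogen, which carries one hydrogen and links N3 to C2. C2 is a carbonyl carbon: it holds the oxygen, the unlabelled nitrogen and N8. N8 carries one hydrogen and a methyl group. In the reactant, the unlabelled nitrogen separates N3 from C2, and three atoms separate N8 from C1. N8-C2 breaks. N8-C1 forms, and the methylamino group now stands on C1. C2-N3 forms, and C1-N3 drops to a single bond. The product `C[NH:8][CH2:1][N:3]1N[C:2]1=O` has a new ring of three atoms, made up of N3, C2 and the unlabelled nitrogen, with the carbonyl oxygen on C2. C1 is now a methylene link between N8, outside that ring, and N3, inside it.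

Both barriers count from the minimum at the reactant end of the path, at B3LYP-D3(BJ)/def2-SVP in the gas phase, with geometries and harmonic frequencies of that level; in this class one molecule passes through the saddle point. To the electronic barrier is added the change in zero-point energy, the energy that a molecule's vibrations keep even at absolute zero. This step's barrier goes from 61.7 kcal/mol in electronic energy to 61.4 kcal/mol with zero-point energy: by -0.3 kcal/mol. Counted over 97 of the class's steps, the correction has a median of -1.9 kcal/mol; the middle four fifths reach from -3.4 kcal/mol to -1.0 kcal/mol; the step told here lies over that range. The rule to carry over: electronic barrier less 1.9 kcal/mol gives the barrier with zero-point energy, within 1.5 kcal/mol for at least four in five counted steps. The rule's answer for this step is 59.8 kcal/mol, the calculated barrier 61.4 kcal/mol; they part by 1.6 kcal/mol: outside the margin. With the geometries unchanged, a better level, ωB97M-V/def2-TZVP, gives this step an electronic barrier of 54.4 kcal/mol.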